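Bonds to make and break in `O=C(C(F)(F)F)[c:7]1nc[cH:2][n:9][n:1]1.CCOC(=O)C[C:5]#[CH:6]>>CCOC(=O)C[c:5]1[cH:2]cn[c:7](C(=O)C(F)(F)F)[cH:6]1.[N:9]#[N:1]`: C7-C6 and C2-C5 form, C7-N1 and N9-C2 break. Reading the structures, `O=C([c:7]1nc[cH:2][n:9][n:1]1)C(F)(F)F` is a six-membered ring with three nitrogens, and it carries the trifluoroacetyl group on C7. C7 and C2 stand across the ring from each other. Each of them is bonded to one of the two adjacent ring nitrogens: C7 to N1, C2 to N9. The partner `[CH:6]#[C:5]CC(=O)OCC` has its triple bond between C5 and C6; C5 carries the methylene group of the ethyl ester side chain, and C6 is the terminal carbon with its hydrogen. In the product `CCOC(=O)C[c:5]1[cH:2]cn[c:7](C(=O)C(F)(F)F)[cH:6]1`, C5 is bonded to C2 and C6 to C7. C7 still holds the trifluoroacetyl group, and the side chain stays on C5. N1 and N9 leave the ring as `N#N`.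

As drawn, from left to right, this step is a Diels-Alder reaction of a triazine or pyridazine with an alkyne in which dinitrogen leaves in the same kinetic step. From the saddle point the path followed at this level leads down to the aromatic ring and dinitrogen and passes the bicyclic adduct's geometry without stopping at a minimum.

The saddle point and the minima on both sides were optimised at B3LYP-D3(BJ)/def2-SVP. Every other level in these notes is a single-point energy on those structures. Open questions: how high is this saddle point above the two starting molecules, and how far does that number differ from level to level? What happens to the reaction energy across the same levels?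

For the energies from here on, unless the sentence names something else, read every energy as electronic energy at B3LYP-D3(BJ)/def2-SVP in the gas phase and every barrier as measured from the separated molecules. The starting figure for the climb is a barrier of 13.8 kcal/mol at B3LYP-D3(BJ)/def2-SVP in the gas phase, in electronic energy, above the separated molecules. For the whole step, the calculation gives a -108.9 kcal/mol reaction energy at B3LYP-D3(BJ)/def2-SVP in the gas phase, in electronic energy, between the separate, relaxed molecules of the two sides.

Now one functional name after another, beginning with B3LYP/6-31G(d). This single point yields a barrier of 23.7 kcal/mol at B3LYP/6-31G(d)//B3LYP-D3(BJ)/def2-SVP in the gas phase, in electronic energy, above the separated molecules. The step itself comes out with a -105.7 kcal/mol reaction energy at B3LYP/6-31G(d)//B3LYP-D3(BJ)/def2-SVP in the gas phase, in electronic energy, between the separate, relaxed molecules of the two sides. With B3LYP-D3(BJ)/def2-SVP as the reference, B3LYP/6-31G(d)//B3LYP-D3(BJ)/def2-SVP gives a barrier, counted from the separated molecules, that is 9.9 kcal/mol higher, in electronic energy in the gas phase.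

Next on the list is PBE0-D3(BJ)/def2-SVP, which uses the basis set of the geometry level. Here the saddle point stands at a barrier of 11.1 kcal/mol at PBE0-D3(BJ)/def2-SVP//B3LYP-D3(BJ)/def2-SVP in the gas phase, in electronic energy, above the separated molecules. The two sides are separated by a -110.4 kcal/mol reaction energy at PBE0-D3(BJ)/def2-SVP//B3LYP-D3(BJ)/def2-SVP in the gas phase, in electronic energy, between the separate, relaxed molecules of the two sides. With B3LYP-D3(BJ)/def2-SVP as the reference, PBE0-D3(BJ)/def2-SVP//B3LYP-D3(BJ)/def2-SVP gives a barrier, counted from the separated molecules, that is 2.7 kcal/mol lower, in electronic energy in the gas phase.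

Then M06-2X/6-311+G(d,p). The climb comes out as a barrier of 17.4 kcal/mol at M06-2X/6-311+G(d,p)//B3LYP-D3(BJ)/def2-SVP in the gas phase, in electronic energy, above the separated molecules. For the overall step, the entry is a -109.2 kcal/mol reaction energy at M06-2X/6-311+G(d,p)//B3LYP-D3(BJ)/def2-SVP in the gas phase, in electronic energy, between the separate, relaxed molecules of the two sides. With B3LYP-D3(BJ)/def2-SVP as the reference, M06-2X/6-311+G(d,p)//B3LYP-D3(BJ)/def2-SVP gives a barrier, counted from the separated molecules, that is 3.6 kcal/mol higher, in electronic energy in the gas phase.

The last two levels carry one functional name with two basis sets, so here the notes go from one basis set to the other. With ωB97X-D/def2-SVP, the saddle point stands at a barrier of 17.9 kcal/mol at ωB97X-D/def2-SVP//B3LYP-D3(BJ)/def2-SVP in the gas phase, in electronic energy, above the separated molecules. Its figure for the step is a -110.5 kcal/mol reaction energy at ωB97X-D/def2-SVP//B3LYP-D3(BJ)/def2-SVP in the gas phase, in electronic energy, between the separate, relaxed molecules of the two sides. With B3LYP-D3(BJ)/def2-SVP as the reference, ωB97X-D/def2-SVP//B3LYP-D3(BJ)/def2-SVP gives a barrier, counted from the separated molecules, that is 4.1 kcal/mol higher, in electronic energy in the gas phase.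

The other member of the pair is ωB97X-D/def2-TZVP. This single point yields a barrier of 21.6 kcal/mol at ωB97X-D/def2-TZVP//B3LYP-D3(BJ)/def2-SVP in the gas phase, in electronic energy, above the separated molecules. For the step, it gives a -109.4 kcal/mol reaction energy at ωB97X-D/def2-TZVP//B3LYP-D3(BJ)/def2-SVP in the gas phase, in electronic energy, between the separate, relaxed molecules of the two sides. With B3LYP-D3(BJ)/def2-SVP as the reference, ωB97X-D/def2-TZVP//B3LYP-D3(BJ)/def2-SVP gives a barrier, counted from the separated molecules, that is 7.8 kcal/mol higher, in electronic energy in the gas phase.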